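In `C1CN([C@H](C#N)C1)C(=O)[C@H]1NC[C@H](C1)c1c([c:5]c(cc1C)OC[CH:1]=[CH2:9])CC>>N#C[C@@H]1CCCN1C(=O)[C@H]1NC[C@@H](c2c(CC)[c:5]3[C@H:1](COc3cc2C)[CH2:9])C1`, the aryl radical centre C5 lies between two substituted ring carbons: one bears the ethyl group, and the other bears the oxygen of the allyl ether. C1 is the internal alkene carbon of that allyl group. It is joined by a double bond to the terminal methylene C9. The step is a closure of a five-membered ring by an aryl radical on an allyl group. C1-C5 forms, and C9-C1 falls to a single bond, so the product as drawn carries the radical on C9.

The forecaster reasoned that an aryl radical would be very reactive. It reasoned that gaining a strong carbon-carbon bond at the cost of an alkene pi bond would release much energy. The forecaster expected the ethyl group beside C5 to add slightly to the barrier, and it thought that rotation of the ethyl would keep this effect small. It expected the distant pyrrolidine and amide portion to remain a spectator. The forecaster reasoned that the tether would place C1 close to C5. It therefore expected an early transition state. From this the forecaster inferred a value for the barrier and a value for the forming distance.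

The optimised transition state has C1-C5 of length 2.32 Å at the transition state and a C9-C1 distance of 1.34 Å at the transition state. The guess of 2.32 Å for C1-C5 is exactly the calculated value. For C9-C1, the flanking structures give C9-C1 at 1.32 Å at the reactant end and a C9-C1 distance of 1.48 Å at the product end. The new ring bond has C1-C5 of length 1.53 Å at the product end of the path.

The neural network potential OrbMol v2 provided both geometries and energies. For the energies, gas-phase electronic energy is meant, measured from the reactant-side minimum. The calculation returns a 2.8 kcal/mol barrier. The blind guess of 5.5 kcal/mol for the barrier lies 2.7 kcal/mol over the calculated value. For the balance of the whole step, the computed value is a reaction energy of -32.9 kcal/mol between the two end minima. The path began from a single initial conformer. The potential aims to copy ωB97M-V/def2-TZVPD.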